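`COc1cc2nc(N3CC[CH2:4][N:6]([C:5](=[O:1])[N:3]4[CH2:2]COC[CH2:7]4)CC3)cc(N)c2c(-c2ccc(F)cc2)c1OC`

A quinoline core sits at the centre of this molecule, carrying an amino group, a pair of methoxy groups and a fluorophenyl ring. One nitrogen of a diazepane ring bonds to the pyridine half of the quinoline. The other diazepane nitrogen, N6, bonds to the carbonyl carbon C5, and C5 also bonds to O1 and to N3, the nitrogen of a morpholine ring.

`COc1cc2nc(N3CC[CH2:4][N:6]([C:5](=[O:1])[N:3]4[CH2:2]COC[CH2:7]4)CC3)cc(N)c2c(-c2ccc(F)cc2)c1OC`

The moving part is C5-N3, with the morpholine on one side and the carbonyl on the other. The motion is a rotation about the carbon-nitrogen bond of a urea. The side of O1 is held by C2 at the outset and by C7 at the finish. The source is the neural network potential OrbMol v2.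

My blind forecast came from the drawing alone. Swapping the ring methylenes at N3 leaves almost the same structure, with only the fit against the diazepane and quinoline altered, so I took the energy gap between the ends to nearly vanish, apart from a small residual. The barrier comes from losing donation from the N3 lone pair into the carbonyl, but in a urea N6 shares that donation and takes up the load as N3 twists. A fully substituted urea also starts out twisted and somewhat pyramidal, since the ring methylenes on both nitrogens clash, and the morpholine oxygen trims the donation a little further. At the saddle the morpholine stands roughly perpendicular to the urea plane and relieves some of that strain, so I pictured a modest barrier, well below that of a simple amide. There N3 pyramidalizes, its lone pair leaves the carbonyl overlap, and C5-N3 stretches toward a single bond.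

Now the calculation, energies first. Gas-phase electronic energy is meant, and barriers count from the first minimum. The path crosses a barrier of 5.0 kcal/mol. Only one starting conformer was followed. The forecast of 9.0 kcal/mol for the barrier was 4.0 kcal/mol too high. The end lies 2.5 kcal/mol above the start. That leaves 2.5 kcal/mol for the reverse step. The drawing makes C2 and C7 equivalent: the two ends differ only in how the rest is folded. The guess for end minus start, 0.2 kcal/mol, lay 2.3 kcal/mol too low.

Then the geometry, atom by atom. At the top C5-N3 comes to 1.44 Å; it is 1.39 Å at the outset and 1.38 Å at the finish. The guess for the axis at the saddle point, 1.45 Å, lay 0.01 Å too long. At the top the sum of the three bond angles at N3 comes to about 330°; it is 351° at the outset and 352° at the finish. At the top C5-N6 comes to 1.36 Å; it is 1.38 Å at the outset and 1.39 Å at the finish. At the top the torsion angle O1-C5-N3-C7 comes to 54°; it is about 135° at the outset and about 10° at the finish. The torsion O1-C5-N3-C2 is about -10° at the outset, -68° at the top and about -140° at the finish. At the top C2 and C7 straddle the carbonyl plane and lean toward O1. At the outset the twist about N6-C5 (zero when flat) is about 5°, at the top about 5°, at the finish about 15°. Only one of the two ways over the top was computed. C5-O1 keeps the value 1.22 Å from start to end. The potential learned from ωB97M-V/def2-TZVPD.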